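You asked me how these two ring-to-ring bonds compare in their barriers to turning, and the answer starts on the page. Put your finger on the far left of the first drawing and walk inward. `CC(=O)NC(=O)c1ccc(-c2ccc(Cl)cc2)c(COc2c[c:3](F)[c:6](-[c:2]3[n:4]c4cc(C(=O)O)ccc4[n:8]3C3CCCC[CH2:5]3)[cH:7]c2)c1` The walk opens at an acetyl group on an amide nitrogen, and that nitrogen's other carbonyl sits on a benzene ring. This ring carries a chlorophenyl group, and beside that group a methylene-oxygen link runs to a second benzene ring. C6 of the second ring is bonded to C2, the carbon between N4 and N8 of a benzimidazole. The benzo half of that benzimidazole ends in a carboxylic acid, and a cyclohexane ring hangs from N8. C2-C6 is the bond we follow.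

Now do the same in the second drawing. `C[O:12][c:15]1ccc[cH:9][c:10]1-[c:11]1[n:13]nc2sc(/C=C/c3ccco3)n[n:14]21` Here the walk opens at a furan ring and runs along a two-carbon alkene link into a five-membered ring holding sulfur and two nitrogens. That ring is fused to a triazole, and C11 of the triazole is bonded to C10 of a benzene ring. C10-C11 is the bond we follow.

Lay the two walks side by side. In each the step is a biaryl-type turn through the plane. In both drawings the bond joins a benzene carbon to a five-membered ring carbon lying between two nitrogens. What differs is the company at the four flanking positions, and you read that atom by atom. Next to the axis of compound P, C3 bears a fluorine, C7 bears a hydrogen, N8 bears a branched alkyl carbon and N4 is bare. Next to the axis of compound Q, N14 belongs to a fused ring, N13 is bare, C15 bears a methoxy group and C9 bears a hydrogen.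

Before any energy, settle the terms of the count. Gas phase and electronic energy hold throughout, and the start of the turn is the zero. The neural network potential OrbMol v2 stands in for ωB97M-V/def2-TZVPD throughout; each barrier comes from one starting conformer only. The first path climbs to a saddle point 7.9 kcal/mol above the start for compound P. At the top N8 of compound P faces C7 and N4 faces C3. The twist of one ring against the other of compound P moves from about 85° through 3° at the top to about 55°. At the top H5···H7 of compound P is down to 1.88 Å. Counted from the start, the final form of compound P is 1.1 kcal/mol higher.

The second path, read in the same order, gives a barrier of 1.2 kcal/mol for compound Q. At the top C15 of compound Q faces N13 and C9 faces N14. The twist about C10-C11 of compound Q moves from about 45° through 0° at the top to about 45°. The nearest approach on that side of compound Q is O12···N13 at 2.68 Å. Start and end of compound Q differ by 0.0 kcal/mol and count as level.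

Keep two limits in view when you set the paths against each other. One saddle point was located for each; other ways were not computed. They differ far from the moving part too, and the numbers hold all of it. With those in mind, here is the answer to your question. Compound P has the higher barrier, 6.7 kcal/mol above that of compound Q.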